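Start with the bonds, and take them by their labels. In `C1[NH:6][C@H:2]1[C:7]#[CH:5]` the hydrogen H2 sits on C2, a carbon of the three-membered ring that also holds N6. For the step `C1[NH:6][C@H:2]1[C:7]#[CH:5]>>C([NH2:6])[C-:2]=[C:7]=[CH+:5]` to happen, C2-H2 breaks and C2-N6 breaks, while N6-H2 forms. What does that leave you with? The small ring is opened, N6 now carries the former H2 as part of an amino group, and C2 has kept neither of the two partners it gave up. In the product `C([NH2:6])[C-:2]=[C:7]=[CH+:5]` the drawing puts a negative formal charge on C2 and a positive one on C5, with C7 between them.

Now look at the chain outside the ring. C5-C7 is drawn as a triple bond in the reactant and as a double bond in the product. C7-C2 is drawn single at the start and double at the end. You see that the ethynyl group does take part in the step.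

What does the saddle point look like? Three of the five named atoms form a ring there, and a bond that changes lies outside this ring. You can name the three yourself: H2 passes from C2 to N6.

Two questions are open for you. How high is the barrier for this hydrogen shift with ring opening? And how does the number read when other levels are applied to the structures already found? You need a convention for the energies at this point: the level is B3LYP-D3(BJ)/def2-SVP in the gas phase and the energies are given in electronic energy, unless something else is named; a barrier is counted from the minimum at the reactant end of the path.

Let us take the barriers one level after another: keeping the structures of the saddle point and of the minima on both sides as B3LYP-D3(BJ)/def2-SVP gave them, the barrier in electronic energy above the minimum at the reactant end of the path in the gas phase is 60.8 kcal/mol at B3LYP-D3(BJ)/def2-SVP, 61.0 kcal/mol at B3LYP/def2-SVP and 64.5 kcal/mol at M06-2X/def2-TZVP.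

Next, the energy of the product end. With the geometry's own level you get a reaction energy in electronic energy between the minima at the two ends of the path at B3LYP-D3(BJ)/def2-SVP in the gas phase that comes to 47.4 kcal/mol. With the dispersion term left out, you find a reaction energy in electronic energy between the minima at the two ends of the path at B3LYP/def2-SVP//B3LYP-D3(BJ)/def2-SVP in the gas phase that comes to 47.6 kcal/mol. The third level yields a reaction energy in electronic energy between the minima at the two ends of the path at M06-2X/def2-TZVP//B3LYP-D3(BJ)/def2-SVP in the gas phase that comes to 55.4 kcal/mol.

What remains are the shifts of the barrier, in the same order. On the dispersion term, at B3LYP-D3(BJ)/def2-SVP, in electronic energy, the D3(BJ) dispersion term moves the barrier, counted from the minimum at the reactant end of the path, by 0.2 kcal/mol, which counts as about the same. As for the third level, going from B3LYP-D3(BJ)/def2-SVP to M06-2X/def2-TZVP//B3LYP-D3(BJ)/def2-SVP, in electronic energy in the gas phase, raises the barrier, counted from the minimum at the reactant end of the path, by 3.7 kcal/mol.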